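`[N-:6]=[N+:1]=[O:8].CC[C:9](C(=O)OC)=[CH2:5]`

The ring to watch has five atoms, N6, N1, O8, C5 and C9, and the reaction as drawn is `[N-:6]=[N+:1]=[O:8].CC[C:9](C(=O)OC)=[CH2:5]>>CC[C@@:9]1(C(=O)OC)[N:6]=[N:1][O:8][CH2:5]1`. Three of those atoms are the whole of nitrous oxide, an open chain with N6 at one end, N1 in the middle and O8 at the other end. As drawn, N6 carries a negative formal charge, N1 a positive one, and O8 is doubly bonded to N1. The other two atoms are the double bond of an alkene. C5 is its methylene end, with two hydrogens. C9 is the substituted end and carries an ethyl group and a methyl ester group. The ester group is s-cis in the transition state: its carbonyl oxygen lies on the same side of its bond to C9 as the double bond C5-C9. The oxygen end of the chain goes to the methylene end, and O8-C5 forms. The nitrogen end goes to the substituted carbon, and N6-C9 forms. C5-C9 drops to a single bond, and O8-N1 drops to a single bond. In the product these two new bonds close a ring of five atoms, and C9, with four different neighbours, is drawn as a stereocentre.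

33 reactions that we have computed ourselves make up a card (a summary in numbers, counted over reactions of one class) of this reaction's class: each is, as drawn, a 1,3-dipolar cycloaddition of nitrous oxide to an alkene; these reactions all pair nitrous oxide with N-allylmaleimide, or a monosubstituted or 1,1-disubstituted alkene; of each the card counts the path that bonds the substituted carbon of the alkene to the nitrogen end of the dipole. The setting: electronic energy, ωB97M-V/def2-TZVP//B3LYP-D3(BJ)/def2-SVP, the gas phase; a barrier is measured from the separated molecules. The card's median barrier is 28.8 kcal/mol, and eight of ten of its barriers lie between 27.2 kcal/mol and 31.8 kcal/mol. Estimating each member by the median of all the others gives a mean absolute error of 1.6 kcal/mol, and 73% of the members come out within two kcal/mol. For this reaction the estimate, the median of the other members, is 28.8 kcal/mol. For this reaction the calculation gives a barrier of 28.3 kcal/mol. The range of eight in ten of the card's barriers has this one inside it. At 0.5 kcal/mol too high, the estimate's miss is smaller than the card's mean error of 1.6 kcal/mol. At the saddle point, in eight of ten of the card's reactions O8-C5 measures between 1.97 Å and 2.07 Å; the card's estimate is 2.02 Å, the calculated length 1.98 Å; in eight of ten of the card's reactions N6-C9 measures between 2.02 Å and 2.07 Å; the card's estimate is 2.05 Å, the calculated length 2.07 Å.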